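`C[C@H:1]1[C:7](=[O:4])[CH2:6][CH:5]=[C:2]1c1cccc([N+](=O)[O-])c1`

C1 carries a methyl group and one hydrogen, C2 carries a phenyl ring with a nitro group at a meta position, and C7, the carbonyl carbon bearing O4, stands between C1 and the methylene carbon C6: `C[C@H:1]1[C:7](=[O:4])[CH2:6][CH:5]=[C:2]1c1cccc([N+](=O)[O-])c1>>C/[CH:1]=[C:2](/c1cccc([N+](=O)[O-])c1)[CH:5]=[CH2:6].[C-:7]#[O+:4]`. The step drawn here, read from left to right, is a cheletropic loss of carbon monoxide from a cyclic ketone to a diene. The left side is one molecule, a ketone built on a five-membered ring. The ring's one carbon-carbon double bond joins C2 to C5, and C5 carries one hydrogen. C1 is a stereocentre in this ketone.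

The right side is two molecules. One is an open-chain diene whose four-carbon backbone runs C1, C2, C5, C6, with C6 as a methylene end. The other is carbon monoxide, made up of C7 and O4 and drawn with a formal negative charge on C7 and a formal positive charge on O4.

Two bonds break, C1-C7 and C6-C7, and these are the two ring bonds at the carbonyl carbon. No bond forms between atoms that are unbonded in the ketone. The new features of the product side are changes of bond multiplicity. C1-C2 rises to a double bond, and C5-C6 rises to a double bond. C2-C5 drops to a single bond. C7-O4, double in the ketone, is drawn triple in carbon monoxide. In the diene, C1 is a doubly bonded carbon with one hydrogen, and the drawing places its methyl group on the same side of C1-C2 as C5.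

Both levels are run on one set of geometries, from B3LYP-D3(BJ)/def2-SVP; all energies are electronic energies in the gas phase; each reaction energy is taken between the separate, relaxed molecules of the two sides. At M06-2X/def2-TZVP this step's reaction energy is 24.8 kcal/mol; at ωB97M-V/def2-TZVP it is 26.2 kcal/mol, a shift of +1.4 kcal/mol. Among the 454 steps counted for this class, the same change of level shifts the reaction energy by +1.8 kcal/mol in the median, by +1.0 kcal/mol to +2.6 kcal/mol in eight of ten; among those counted, this step lies inside that span. As to a further step of the class, add 1.8 kcal/mol to the value at M06-2X/def2-TZVP, and the result estimates its reaction energy at ωB97M-V/def2-TZVP; the margin is 0.8 kcal/mol (how far the span above reaches from its median); it is the shift's spread that the margin measures: how near either level comes to the true value is another matter. This step by the rule: 24.8 kcal/mol plus 1.8 kcal/mol comes to 26.6 kcal/mol, where ωB97M-V/def2-TZVP gives 26.2 kcal/mol, 0.4 kcal/mol away, inside the margin.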